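Study note on one ring opening, read from the drawing up. The reaction: `CCO[C@H:5]1[C:2](=O)[CH:4]=[C:9]1Cl>>CCO/[CH:5]=[C:9](\Cl)[CH:4]=[C:2]=O`. On the left, the ring carries an ethoxy group on C5, a carbonyl oxygen on C2 and a chlorine on C9. C4 bears a hydrogen and nothing else. C5 bears a hydrogen too, and it is the stereocentre of the drawing. The ring has four atoms. Going round it, C5 is joined to C2 and to C9, and C2 and C9 are both joined to C4. So the carbon with the ethoxy group sits between the carbonyl carbon on one side and the chlorine-bearing carbon on the other. The ring double bond lies between C4 and C9.

On the right, the ring is gone. The chain runs from the ethoxy oxygen through C5, C9 and C4 to C2, which is now the middle carbon of the ketene unit, doubly bonded to C4 and to its oxygen. The chlorine is still on C9 and the ethoxy group is still on C5. The stereocentre has disappeared, and the new double bond between C5 and C9 is drawn with a defined arrangement of its groups.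

As drawn, from left to right, this step is an electrocyclic ring opening of a cyclobutenone to a vinylketene.

Comparing the two drawings gives the bookkeeping. C2-C5 breaks. C2-C4 rises to a double bond. C9-C5 rises to a double bond. C4-C9 drops to a single bond. So one bond is lost and three others change order, all among the same four atoms.

What should happen, going by the structures alone? The forecaster reasoned that only one bond would break and the rest would be pi reorganisation, so it expected a single stage through one transition state with no intermediate. The forecaster argued that the barrier would come from the cost of stretching C2-C5 set against the gain of conjugation in the vinylketene. The forecaster expected the lone pair of the ethoxy oxygen to feed into the growing pi system, and that donation should stabilise the transition state and lower the barrier. The forecaster thought ketene formation here would be close to thermoneutral, so the transition state should be central.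

Now the path itself. Conventions for the rest of this note: energies are given in electronic energy at B3LYP-D3(BJ)/def2-SVP in the gas phase, unless something else is named, and a barrier is counted from the minimum at the reactant end of the path. For the bonds, the charges are IAO charges and the bond orders are of Wiberg's kind, in the IAO basis.

The thing to keep an eye on is C2-C5, the one bond that has to go. At each stop I want two readings: the energy, and what is left of that bond by length and by bond order. 1% into the stretch of the path in which the bonds change, the electronic energy at B3LYP-D3(BJ)/def2-SVP in the gas phase stands at 6.2 kcal/mol above the minimum at the reactant end of the path; C2-C5 is 1.65 Å long (bond order 0.82).

Where does the top of the climb lie? The transition state lies at 53% of the stretch of the path in which the bonds change. The geometry at that stop deserves a look as well: 53% into the stretch of the path in which the bonds change, the electronic energy at B3LYP-D3(BJ)/def2-SVP in the gas phase stands at 19.6 kcal/mol above the minimum at the reactant end of the path; C2-C5 is 2.09 Å long (bond order 0.39). When does the breaking bond reach its midway mark? C2-C5 is half changed at 49% of the stretch of the path in which the bonds change. Regarding position, the blind forecast that the transition state would be central holds: judged by how far the bond changes have come, the transition state is central.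

Next question: how high is this saddle point? It carries a barrier of 19.6 kcal/mol in electronic energy above the minimum at the reactant end of the path at B3LYP-D3(BJ)/def2-SVP in the gas phase. Beside it stands a barrier of 23.2 kcal/mol in electronic energy above the minimum at the reactant end of the path at ωB97M-V/def2-TZVP//B3LYP-D3(BJ)/def2-SVP in the gas phase. On the height, the blind forecast of 24.0 kcal/mol for the barrier in electronic energy above the minimum at the reactant end of the path at B3LYP-D3(BJ)/def2-SVP in the gas phase was 4.4 kcal/mol too high. The blind forecast that the path would run in one stage holds: the path has a single stage.

Next, the far side of the saddle point, with the same pair of atoms and the same two readings. 76% into the stretch of the path in which the bonds change, the electronic energy at B3LYP-D3(BJ)/def2-SVP in the gas phase stands at 13.4 kcal/mol above the minimum at the reactant end of the path; C2-C5 is 2.35 Å long (bond order 0.15). At 76% of that stretch the path is not yet at its end: the energy there lies 16.4 kcal/mol above the minimum at the product end of the path. Overall there is a reaction energy in electronic energy between the minima at the two ends of the path at B3LYP-D3(BJ)/def2-SVP in the gas phase that comes to -3.0 kcal/mol.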